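What happens in `C[N:6]([C:4](=O)O)/[C:3](N)=[CH:9]\N>>C/[N:6]=[C:3](\N)[CH:9](N)[C:4](=O)O`, and how do I read a barrier quoted for this step?

C9-C4 has to form and C4-N6 has to break. In this step, as in every member of its class, a carbon-carbon bond forms, a carbon-nitrogen bond breaks, a carbon-nitrogen single bond becomes a double bond and a carbon-carbon double bond becomes a single bond; the members are steps that start from one molecule, all from two public data sets and recomputed here. Of a structure only the changing bonds, and which of them have an atom in common, decide on membership; 10 non-hydrogen atoms is the largest member's size.

Let us read the reactant atom by atom. It is a carbamic acid with no formal charge. Its nitrogen N6 has three carbon neighbours: a methyl carbon, the carboxyl carbon C4 and the alkene carbon C3. C4 carries a carbonyl oxygen and a hydroxyl group, and N6 is its one further neighbour. C3 bears an amino group and is double-bonded to C9, and C9 bears an amino group of its own and one hydrogen. Three bonds separate C4 from C9 in the reactant, along the chain through N6 and C3. At the saddle point the reacting atoms C3, C4, N6 and C9 form a ring of four atoms. In the same step C3-N6 rises to a double bond and C9-C3 drops to a single bond. The product is an amino acid whose new C9-C4 bond puts the carboxyl group on C9, beside an amino group and one hydrogen, while C3 bears an amino group and a double bond to N6, and N6 bears the methyl group.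

Measured from the minimum at the reactant end of the path, the two barriers share one level, B3LYP-D3(BJ)/def2-SVP, which also gave geometries and harmonic frequencies; the gas counts as ideal, 1 atm, 298.15 K; in this class one molecule passes through the saddle point. A free energy of activation holds more than the electronic barrier: the changes in zero-point energy and thermal enthalpy, and the entropy change times minus the temperature. This step's barrier goes from 50.8 kcal/mol in electronic energy to 48.6 kcal/mol in free energy: by -2.2 kcal/mol. Taken alone the entropy term amounts to -0.1 kcal/mol; with one molecule, translation is kept and rotation nearly so, and what changes is vibration. Counted over 194 of the class's steps, the correction has a median of -1.7 kcal/mol; the middle four fifths reach from -3.4 kcal/mol to -0.6 kcal/mol; the step told here lies inside that range. On a further step of the class take 1.7 kcal/mol off the electronic barrier and keep a margin of 1.7 kcal/mol: that held in at least four of five counted steps. Here: 50.8 kcal/mol less 1.7 kcal/mol leaves 49.1 kcal/mol, against 48.6 kcal/mol computed: 0.5 kcal/mol apart, inside the margin.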